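`Cl[C:2]#[N+:8][N-:4]c1ccccc1.COC(=O)OC[C:3]#[CH:5]>>COC(=O)OC[c:3]1[n:4](-c2ccccc2)[n:8][c:2](Cl)[cH:5]1`

`Cl[C:2]#[N+:8][N-:4]c1ccccc1.COCC[C:3]#[CH:5]>>COCC[c:3]1[n:4](-c2ccccc2)[n:8][c:2](Cl)[cH:5]1`

The two reactions drawn here belong to one class: read from left to right, each is a 1,3-dipolar cycloaddition of a nitrile imine to an alkyne.

One swap separates these two drawings: the group on the alkyne's methylene is methoxycarbonyloxy in the methoxycarbonyloxy member and methoxymethyl in the methoxymethyl member. Everything else is shared. The nitrile imine is the same molecule in both: a chain of three atoms, C2, N8 and N4, with chlorine on C2, a formal plus charge on N8, a formal minus charge on N4 and a phenyl ring on N4. C2-N8 is drawn as a triple bond, N8-N4 as a single bond. The partner each time is a terminal alkyne: C5 carries the hydrogen, C3 carries the methylene, and C5-C3 is drawn triple. In the methoxycarbonyloxy member that methylene is bound to an oxygen of a carbonate with a methoxy end. In the methoxymethyl member it is bound to the carbon of a methoxymethyl group.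

Two bonds form, C2-C5 and N4-C3, and no bond breaks as drawn. C3 gains a bond, the methylene is its neighbour, and the changed group stands one atom beyond that neighbour. Each product is a pyrazole, a ring of five atoms. Around the ring run C3, N4, N8, C2 and C5. N4 keeps the phenyl ring, C2 its chlorine, C5 its hydrogen, and C3 the side chain with the changed group.

The numbers compared are electronic energies in the gas phase; no structure is optimised anew for either level: the geometries are those of B3LYP-D3(BJ)/def2-SVP; the zero of both barriers is the separated molecules; gaps of 1.0 kcal/mol or less are left uncalled.

At M06-2X/def2-TZVP the calculation gives 4.3 kcal/mol for the methoxycarbonyloxy member and 6.6 kcal/mol for the methoxymethyl member; the methoxycarbonyloxy member's is the lower by 2.3 kcal/mol.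

At ωB97M-V/def2-TZVP the barrier is 2.8 kcal/mol for the methoxycarbonyloxy member and 5.2 kcal/mol for the methoxymethyl member, a gap of 2.4 kcal/mol with the methoxycarbonyloxy member as the lower.

From M06-2X/def2-TZVP to ωB97M-V/def2-TZVP the methoxycarbonyloxy member's barrier moves by -1.5 kcal/mol and the methoxymethyl member's by -1.4 kcal/mol; the gap between the two, counted as the methoxymethyl member's barrier less the methoxycarbonyloxy member's, changes from +2.3 kcal/mol to +2.4 kcal/mol, by 0.1 kcal/mol.

Across 97 counted pairs of 120 reactions in this class, the median size of a barrier's move is 1.6 kcal/mol, that of a gap's move 0.2 kcal/mol; 0.6 kcal/mol or less is the move of eight gaps in ten; among the 60 pairs with a called gap at M06-2X/def2-TZVP the order is the same at ωB97M-V/def2-TZVP for 56, the other way round for none and too close to call for 4; this pair is among those counted.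

Turning to a further pair of the class, the gap at ωB97M-V/def2-TZVP is usually found within 0.6 kcal/mol of the gap at M06-2X/def2-TZVP; the barriers themselves move at least twice as far: 1.6 kcal/mol in the median against 0.2 kcal/mol; how true either level is lies outside these numbers.

For this pair the gap's move is 0.1 kcal/mol: within the 0.6 kcal/mol that covers eight cases of ten; the methoxycarbonyloxy member has the lower barrier at M06-2X/def2-TZVP and at ωB97M-V/def2-TZVP alike: the order holds.

How often such an estimate holds was counted on some computed cases of the class; for further cases it may hold less often.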